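`C/[N:4]=[CH:5]/[O:7][C:1](=O)C1CC1>>C[N:4]([CH:5]=[O:7])[C:1](=O)C1CC1` is the cyclopropyl member, and `C/[N:4]=[CH:5]/[O:7][CH:1]=O>>C[N:4]([CH:5]=[O:7])[CH:1]=O` is the hydrogen member. One class holds both reactions shown: taken from left to right as drawn, either one is a Mumm rearrangement.

Both members share the same four reacting atoms: N4, C5, O7 and C1. On the left-hand side of each, N4 carries a methyl group and is double-bonded to C5, and C5 is joined through O7 to the carbonyl carbon C1. On the right-hand side, N4 carries three carbon groups: the methyl group, the formyl carbon C5 and the acyl carbon C1. The N4-C1 bond is new on the right-hand side, and the O7-C1 bond is gone. C5-O7 rises to a double bond, and C5-N4 drops to a single bond. The one changed group is the cyclopropyl ring of the cyclopropyl member, which is a hydrogen atom in the hydrogen member. It sits directly on C1 on both sides, so it stands on an atom whose bonds change: C1 is attached to O7 on the left-hand side and to N4 on the right-hand side.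

Lower means more negative or less positive, and a lower member is named only where the two differ by more than 1.0 kcal/mol; either member's reaction energy is a difference between the reactant and the product, each at its lowest located minimum: right-hand side less left-hand side; the structures of reactants and products were optimised once, in the gas phase, and both media use them; only the medium changes; the reaction energies stay electronic and at B3LYP-D3(BJ)/def2-SVP. In the gas phase the reaction energy of the cyclopropyl member is -22.0 kcal/mol and that of the hydrogen member -23.0 kcal/mol; neither is named as the lower, since 1.0 kcal/mol is too close to call. In a conductor-like polarizable continuum model of acetonitrile the cyclopropyl member shows a reaction energy of -22.4 kcal/mol, the hydrogen member one of -24.8 kcal/mol: a difference of 2.4 kcal/mol, and the hydrogen member lies lower. Subtracting the cyclopropyl member's reaction energy from the hydrogen member's gives the energy of a formal exchange: the hydrogen member's reaction forwards, the cyclopropyl member's backwards. As the medium changes, the cyclopropyl member's reaction energy shifts by -0.4 kcal/mol, the hydrogen member's by -1.8 kcal/mol; the difference between the two changes by 1.4 kcal/mol, from -1.0 kcal/mol to -2.4 kcal/mol. In this class, where 141 pairs of 117 reactions are counted, a pair's difference changes by a median of 0.7 kcal/mol, against 0.9 kcal/mol for a reaction energy alone, both as sizes; in eight pairs out of ten the change is 1.1 kcal/mol or less; of 100 pairs with a lower member in the gas phase, that member is still the lower in the conductor-like model of acetonitrile in 96, the other one in none, and the call is too close in 4; the pairs counted for the class include this pair. In the case of one more pair from this class, no correction is applied: the difference in the gas phase is taken over in the conductor-like model of acetonitrile, and eight times out of ten that misses by 1.1 kcal/mol or less; in 96 of the 100 ranked pairs the lower member stays the same; a difference changes by 0.7 kcal/mol in the median, a reaction energy on its own shifts by 0.9 kcal/mol: more, though not twice as much; the accuracy of the continuum model is not what these counts test. This pair: a change of 1.4 kcal/mol in the difference, outside the 1.1 kcal/mol that covers eight pairs in ten; and a ranking is possible in the conductor-like model of acetonitrile (the hydrogen member lower) but not in the gas phase.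

How often such an estimate holds was counted on some computed cases of the class; for further cases it may hold less often.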